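`C[C:4](C)=[N+:1](C1CC1)[BH3-:6]>>C[CH:4](C)[N:1](C1CC1)[BH2:6]`

`C[C:4](C)=[N+:1](C1OCCO1)[BH3-:6]>>C[CH:4](C)[N:1](C1OCCO1)[BH2:6]`

As drawn, from left to right, either reaction is a hydride shift from boron to carbon in the Lewis adduct of a borane and an imine.

The one change between the two structures is the group on N1: a cyclopropyl ring in the cyclopropyl member, a 1,3-dioxolan-2-yl ring in the 1,3-dioxolan-2-yl member. Everything else is the same in both drawings. The cyclopropyl ring has three carbons. The 1,3-dioxolan-2-yl ring has five atoms, two oxygens and three carbons, and it is attached through the carbon between the two oxygens. Each reactant has N1 doubly bonded to C4, which carries two methyl groups, and singly bonded to B6, which carries three hydrogens, one of them H6. As drawn, N1 has a formal plus charge and B6 a formal minus charge. In both members H6-C4 forms, B6-H6 breaks, and C4-N1 drops to a single bond. The changed group sits directly on N1, an atom of the C4-N1 bond, and no bond of its ring is drawn as changing. Each product is neutral as drawn: C4 is now an isopropyl carbon bearing the former H6, and N1 holds that isopropyl group, the ring group and B6, which keeps two hydrogens.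

All barriers here are electronic energies in the gas phase; either member's barrier starts from the reactant at its lowest located minimum; each structure is the one optimised at B3LYP-D3(BJ)/def2-SVP, whatever the level of its energy; gaps of 1.0 kcal/mol or less are left uncalled.

The barriers at M06-2X/def2-TZVP are 24.2 kcal/mol for the cyclopropyl member and 21.5 kcal/mol for the 1,3-dioxolan-2-yl member; the 1,3-dioxolan-2-yl member's is the lower by 2.7 kcal/mol.

At ωB97M-V/def2-TZVP the calculation gives 23.8 kcal/mol for the cyclopropyl member and 20.8 kcal/mol for the 1,3-dioxolan-2-yl member: the two lie 3.0 kcal/mol apart, and the 1,3-dioxolan-2-yl member has the lower barrier.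

With the change of level the cyclopropyl member's barrier moves by -0.4 kcal/mol and the 1,3-dioxolan-2-yl member's by -0.7 kcal/mol; the 1,3-dioxolan-2-yl member's barrier less the cyclopropyl member's makes a gap of -2.7 kcal/mol before the change and of -3.0 kcal/mol after, a move of 0.3 kcal/mol.

Among 115 counted pairs that 80 reactions of the class form, the median size of a barrier's move is 0.5 kcal/mol, that of a gap's move 0.4 kcal/mol; 0.8 kcal/mol or less is the move of eight gaps in ten; of the 73 pairs whose gap is called at M06-2X/def2-TZVP, the order at ωB97M-V/def2-TZVP is the same in 70, the reverse in none and too close to call in 3; the count takes in this pair too.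

Turning to a further pair of the class, the gap at ωB97M-V/def2-TZVP is estimated as the gap at M06-2X/def2-TZVP, plus or minus 0.8 kcal/mol in eight cases of ten; the barriers themselves move somewhat further: 0.5 kcal/mol in the median against 0.4 kcal/mol, less than twice as far; how true either level is lies outside these numbers.

Here the gap moves by 0.3 kcal/mol, which is within the allowance of 0.8 kcal/mol; the pair's order holds: the 1,3-dioxolan-2-yl member has the lower barrier at M06-2X/def2-TZVP and at ωB97M-V/def2-TZVP.

How often such an estimate holds was counted on some computed cases of the class; for further cases it may hold less often.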